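Bonds to make, bonds to break: I write them down with the step itself, `CO[C:8](=[CH2:4])[N-:7][N+:1]#[C:3]c1ccc([N+](=O)[O-])cc1>>CO[C:8]1=[N:7][N:1]=[C:3](c2ccc([N+](=O)[O-])cc2)[CH2:4]1`. C3-C4 is the new bond. No bond is drawn as breaking. Now I walk the atoms. C4 is the methylene end, and it is bonded to C8. C8 also bears the methoxy group and N7. N7 carries the formal minus charge and is bonded to N1. N1 carries the formal plus charge and is triple-bonded to C3. C3 bears the nitrophenyl group. So the chain runs C4, C8, N7, N1, C3, and C3-C4 joins its two ends. C8-C4 drops to a single bond. N7-C8 rises to a double bond. C3-N1 is drawn triple in the reactant and double in the product. The product holds a five-membered ring.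

The step drawn here, read from left to right, is a 1,5-electrocyclisation of an N-vinyl nitrile imine.

How high is the barrier of this step? From which point do I count it? How far does the number move when the level of theory or the medium changes?

I fix my terms now: unless something else is named, an energy here is an electronic energy at ωB97M-V/def2-TZVP on geometries from B3LYP-D3(BJ)/def2-SVP in the gas phase and a barrier is counted from the reactant at its lowest located minimum. For this step the calculation finds a barrier that comes to 13.1 kcal/mol in electronic energy above the reactant at its lowest located minimum at ωB97M-V/def2-TZVP//B3LYP-D3(BJ)/def2-SVP in the gas phase.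

Next, the zero. Where else can the count start? The path begins at a minimum of its own at the reactant end, and that minimum is a second zero for the same saddle point. The step then has a barrier that comes to 10.8 kcal/mol in electronic energy above the minimum at the reactant end of the path at ωB97M-V/def2-TZVP//B3LYP-D3(BJ)/def2-SVP in the gas phase.

Now the level of theory. What does each one give?

Level after level on the same structures (the saddle point and the minima on both sides, from B3LYP-D3(BJ)/def2-SVP), the barrier in electronic energy above the reactant at its lowest located minimum in the gas phase reads 16.7 kcal/mol at B3LYP-D3(BJ)/def2-SVP, 14.4 kcal/mol at B3LYP-D3(BJ)/6-31G(d), 16.0 kcal/mol at B3LYP-D3(BJ)/def2-TZVP, 16.0 kcal/mol at PBE0-D3(BJ)/def2-TZVP and 13.1 kcal/mol at ωB97M-V/def2-TZVP.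

I take the level of the geometries as my reference and compare. I start with the functional held and the basis set swapped: in electronic energy in the gas phase, the change from B3LYP-D3(BJ)/def2-SVP to B3LYP-D3(BJ)/6-31G(d)//B3LYP-D3(BJ)/def2-SVP lowers the barrier, counted from the reactant at its lowest located minimum, by 2.3 kcal/mol. With a second basis set, in electronic energy in the gas phase, the change from B3LYP-D3(BJ)/def2-SVP to B3LYP-D3(BJ)/def2-TZVP//B3LYP-D3(BJ)/def2-SVP moves the barrier, counted from the reactant at its lowest located minimum, by 0.7 kcal/mol: the two values count as about the same. With the functional changed as well, in electronic energy in the gas phase, the change from B3LYP-D3(BJ)/def2-SVP to PBE0-D3(BJ)/def2-TZVP//B3LYP-D3(BJ)/def2-SVP moves the barrier, counted from the reactant at its lowest located minimum, by 0.7 kcal/mol: the two values count as about the same.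

Last, the surroundings. I ask how far the barrier moves. One model comes up: the barrier, counted from the reactant at its lowest located minimum, moves by 0.8 kcal/mol on the way from the gas phase into a conductor-like polarizable continuum model of acetonitrile, at B3LYP-D3(BJ)/def2-SVP, in electronic energy: the two values count as about the same. Here is a second model for the same solvent: the barrier, counted from the reactant at its lowest located minimum, moves by 0.8 kcal/mol on the way from the gas phase into the SMD (solvation model based on density) continuum model of acetonitrile, at B3LYP-D3(BJ)/def2-SVP, in electronic energy: the two values count as about the same. Then I turn to the other solvent: the barrier, counted from the reactant at its lowest located minimum, moves by 0.4 kcal/mol on the way from the gas phase into a conductor-like polarizable continuum model of toluene, at B3LYP-D3(BJ)/def2-SVP, in electronic energy: the two values count as about the same. And its second model: the barrier, counted from the reactant at its lowest located minimum, moves by 0.6 kcal/mol on the way from the gas phase into the SMD (solvation model based on density) continuum model of toluene, at B3LYP-D3(BJ)/def2-SVP, in electronic energy: the two values count as about the same.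

Where does the step lead?

The path has a -46.3 kcal/mol reaction energy in electronic energy between the minima at the two ends of the path at B3LYP-D3(BJ)/def2-SVP in the gas phase. The step shows a -58.4 kcal/mol reaction energy in electronic energy between the minima at the two ends of the path at ωB97M-V/def2-TZVP//B3LYP-D3(BJ)/def2-SVP in the gas phase.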